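`Fc1cc(F)cc([C:9]2=[CH:7][CH:3]=[CH:5][C@@H:4]2[SiH3:8])c1>>Fc1cc(F)cc([C:9]2([SiH3:8])[CH:7]=[CH:3][CH:5]=[CH:4]2)c1`

`F[C:9]1=[CH:7][CH:3]=[CH:5][C@H:4]1[SiH3:8]>>F[C:9]1([SiH3:8])[CH:7]=[CH:3][CH:5]=[CH:4]1`

The two reactions drawn here belong to one class: read from left to right, each is a [1,5]-sigmatropic shift of a silyl group around a cyclopentadiene ring.

What stays the same in the 3,5-difluorophenyl member and the fluoro member is the ring and the silyl group: each reactant is a cyclopentadiene, a five-membered carbon ring with two double bonds, and the silyl group stands on its one saturated ring carbon. In both drawings that carbon is C4 and the silicon atom is Si8. The ring runs from C4 through C5, C3, C7 and C9, with the double bonds drawn between C9 and C7 and between C3 and C5. The same bonds change in both reactions: Si8-C9 forms and Si8-C4 breaks. C9-C7 and C3-C5 each drop to a single bond, and C4-C5 and C7-C3 each rise to a double bond. The one group that is changed sits on C9, an atom that gains a bond: the 3,5-difluorophenyl member has a 3,5-difluorophenyl ring bonded to C9, and the fluoro member has a fluorine atom bonded to C9. Each product is an isomer of its reactant and again a cyclopentadiene, with C9 as the saturated ring carbon, carrying the silyl group as well as that group, and with a hydrogen atom on C4.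

All barriers here come from one level, B3LYP-D3(BJ)/def2-SVP, in the gas phase; either member's barrier starts from the reactant at its lowest located minimum; gaps of 1.0 kcal/mol or less are left uncalled; the geometries come from B3LYP-D3(BJ)/def2-SVP for both kinds of energy, the harmonic frequencies from the same level; the free energies are for 298.15 K, each molecule taken as an ideal gas at 1 atm.

In electronic energy the calculation gives 17.2 kcal/mol for the 3,5-difluorophenyl member and 19.8 kcal/mol for the fluoro member; the 3,5-difluorophenyl member's is the lower by 2.6 kcal/mol.

The barriers in free energy are 17.3 kcal/mol for the 3,5-difluorophenyl member and 20.1 kcal/mol for the fluoro member: the two lie 2.8 kcal/mol apart, and the 3,5-difluorophenyl member has the lower barrier.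

With the change of the kind of energy the 3,5-difluorophenyl member's barrier moves by +0.1 kcal/mol and the fluoro member's by +0.3 kcal/mol; taken as the fluoro member's barrier less the 3,5-difluorophenyl member's, the gap is +2.6 kcal/mol in electronic energy and +2.8 kcal/mol in free energy, a move of 0.2 kcal/mol.

Among 132 counted pairs that 107 reactions of the class form, the median size of a barrier's move is 0.5 kcal/mol, that of a gap's move 0.3 kcal/mol; 0.6 kcal/mol or less is the move of eight gaps in ten; the order that is called in electronic energy, in 98 pairs, stands in free energy in 93, is turned round in none and is too close to call in 5; this pair is one of those counted.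

Turning to a further pair of the class, the gap in electronic energy stands for the gap in free energy, give or take 0.6 kcal/mol in eight cases of ten; a single barrier moves further, though by less than twice as much: 0.5 kcal/mol in the median against 0.3 kcal/mol; the 0.6 kcal/mol comes from the spread of the gaps' moves and says nothing of the error of the harmonic treatment.

This pair's own move of the gap, 0.2 kcal/mol, lies within the 0.6 kcal/mol that covers eight cases of ten; the pair's order holds: the 3,5-difluorophenyl member has the lower barrier in electronic energy and in free energy.

How often such an estimate holds was counted on some computed cases of the class; for further cases it may hold less often.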